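`C/[CH:1]=[N:8]\[CH:3]=[CH:5]/C`

Let us begin at the saddle point of this step, with the ring of four reacting atoms: C1, N8, C3 and C5. Here is the step as drawn: `C/[CH:1]=[N:8]\[CH:3]=[CH:5]/C>>C[CH:1]1[N:8]=[CH:3][CH:5]1C`.

On the left stands an open chain that runs C1, N8, C3, C5, with a double bond at each end of it and a methyl group on each of C1 and C5. On the right, the two ends of that chain are joined, and the product holds a ring of four atoms. Reading across the arrow, C1-C5 forms as a new bond and closes the ring. C3-C5 drops to a single bond, C3-N8 rises to a double bond, and C1-N8 drops to a single bond. Both methyl groups stay on their carbons.

We take the geometries from B3LYP-D3(BJ)/def2-SVP: the saddle point and the minima on both sides are optimised there, and each other level is a single point on those geometries. Three things are open on the board. How high does the saddle point stand above the open chain? How far does that height differ from level to level? And what separates the ring from the chain at each level?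

Energies are given in electronic energy at B3LYP-D3(BJ)/def2-SVP in the gas phase, unless something else is named, and a barrier is counted from the minimum at the reactant end of the path.

We start with the shifts. Going from B3LYP-D3(BJ)/def2-SVP to M06-2X/def2-TZVP//B3LYP-D3(BJ)/def2-SVP, in electronic energy in the gas phase, raises the barrier, counted from the minimum at the reactant end of the path, by 1.8 kcal/mol. Next, going from B3LYP-D3(BJ)/def2-SVP to ωB97M-V/def2-TZVP//B3LYP-D3(BJ)/def2-SVP, in electronic energy in the gas phase, moves the barrier, counted from the minimum at the reactant end of the path, by 0.2 kcal/mol, which counts as about the same.

With both shifts on the board, we turn to the barriers of this ring closure themselves. On the geometries optimised at B3LYP-D3(BJ)/def2-SVP, the saddle point's and those of the minima on both sides, the barrier in electronic energy above the minimum at the reactant end of the path in the gas phase comes to 50.2 kcal/mol at B3LYP-D3(BJ)/def2-SVP, 52.0 kcal/mol at M06-2X/def2-TZVP and 49.9 kcal/mol at ωB97M-V/def2-TZVP.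

Now the ring against the chain. We begin with an 8.4 kcal/mol reaction energy in electronic energy between the minima at the two ends of the path at B3LYP-D3(BJ)/def2-SVP in the gas phase. Then comes a 6.3 kcal/mol reaction energy in electronic energy between the minima at the two ends of the path at M06-2X/def2-TZVP//B3LYP-D3(BJ)/def2-SVP in the gas phase. The last entry on the board is a 3.8 kcal/mol reaction energy in electronic energy between the minima at the two ends of the path at ωB97M-V/def2-TZVP//B3LYP-D3(BJ)/def2-SVP in the gas phase.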